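What is the barrier of the step `C[C-:7]=[N+:1]=[C:8](C)O.C[CH3:6]>>C/[CH:7]=[N:1]/[C:8](C)(O)[CH2:6]C` at each of several levels of theory, all applied to the same optimised structures?

C7-H6 and C8-C6 have to be made, C6-H6 has to be broken, and C8-N1 drops to a single bond. Read off the drawing, H6 leaves C6 of the ethane and ends on C7, while C6 itself ends on C8, all in the same step. In the reactant, C7 carries a methyl group and a formal negative charge, N1 carries a formal positive charge, and C8 carries a methyl group and a hydroxyl group. In the product, C7 holds its methyl group and the former H6 and stands doubly bonded to N1. C8 now has four single bonds: to N1, to the methyl group, to the hydroxyl group and to the ethyl group, whose methylene end is C6. No formal charge remains.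

The saddle point and the minima on both sides were optimised at B3LYP-D3(BJ)/def2-SVP, and every other level is a single point on those structures. What height does the barrier have at the geometry's own level? What do the other levels give for this saddle point? And how far does each of them stand from the geometry's own level?

What follows is electronic energy at B3LYP-D3(BJ)/def2-SVP in the gas phase wherever nothing else is named, with each barrier counted from the separated molecules. On the optimised structures, the calculation arrives at a 27.3 kcal/mol barrier in electronic energy above the separated molecules at B3LYP-D3(BJ)/def2-SVP in the gas phase.

The next level to take keeps the name of the geometry's level and leaves out its dispersion term. This single point comes to a 33.4 kcal/mol barrier in electronic energy above the separated molecules at B3LYP/def2-SVP//B3LYP-D3(BJ)/def2-SVP in the gas phase.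

Two further levels change functional and basis set at once. The first of them yields a 32.3 kcal/mol barrier in electronic energy above the separated molecules at M06-2X/def2-TZVP//B3LYP-D3(BJ)/def2-SVP in the gas phase. The second of them yields a 30.9 kcal/mol barrier in electronic energy above the separated molecules at ωB97M-V/def2-TZVP//B3LYP-D3(BJ)/def2-SVP in the gas phase.

Now the shifts against the geometry's own level, in the same order. For the dispersion term, at B3LYP-D3(BJ)/def2-SVP, in electronic energy, the D3(BJ) dispersion term lowers the barrier, counted from the separated molecules, by 6.1 kcal/mol. Next, in electronic energy in the gas phase, the change from B3LYP-D3(BJ)/def2-SVP to M06-2X/def2-TZVP//B3LYP-D3(BJ)/def2-SVP raises the barrier, counted from the separated molecules, by 5.0 kcal/mol. Finally, in electronic energy in the gas phase, the change from B3LYP-D3(BJ)/def2-SVP to ωB97M-V/def2-TZVP//B3LYP-D3(BJ)/def2-SVP raises the barrier, counted from the separated molecules, by 3.6 kcal/mol.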